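At the reactant end of the path, every bond stands as drawn in the two partners. In the nitrone `C/[N+:6]([O-:8])=[CH:1]/c1ccccc1Cl`, N6 carries the methyl group and O8, and a double bond joins N6 to C1, which bears a hydrogen and the chlorophenyl group. The chlorine sits on the ring carbon next to the one bonded to C1. N6 is drawn with a positive formal charge and O8 with a negative one. In the alkyne `c1cc([C:2]#[CH:7])co1`, a triple bond joins C2, which bears the furan ring, to C7, which bears a hydrogen. The reaction as drawn is `C/[N+:6]([O-:8])=[CH:1]/c1ccccc1Cl.c1cc([C:2]#[CH:7])co1>>C[N:6]1[O:8][CH:7]=[C:2](c2ccoc2)[C@@H:1]1c1ccccc1Cl`. As drawn, from left to right, this step is a 1,3-dipolar cycloaddition of a nitrone to an alkyne.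

Reading the two sides against each other, two bonds form, C1-C2 and O8-C7. C1-N6 drops to a single bond. C2-C7 is a triple bond on the left and a double bond on the right. N6, O8, C7, C2 and C1 make up the new ring of the product, a ring of five atoms, and the methyl group stays on N6, the furan ring on C2 and the chlorophenyl group on C1. The formal charges on N6 and O8 are gone from the drawing of the product. What the drawings leave open is where on the path the energy peaks and how high it stands.

Energies are given in electronic energy at B3LYP-D3(BJ)/def2-SVP in the gas phase and a barrier is counted from the complex of the two partners, unless something else is named. By bond order is meant the Wiberg bond order in the IAO basis, by charge the IAO charge.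

Where does the transition state lie along the path? The transition state lies at 41% of the stretch of the path in which the bonds change. For C1-C2 and O8-C7 at that place, the point at 41% of the stretch of the path in which the bonds change has an electronic energy at B3LYP-D3(BJ)/def2-SVP in the gas phase of 20.6 kcal/mol above the complex of the two partners, with 2.29 Å for C1-C2 (bond order 0.29), 1.93 Å for O8-C7 (0.42). Is this transition state early or late? Early or late is judged here by the bond orders: on average the two forming bonds have come 34% of their way at the transition state (early under 40%, late over 60%), which makes it early; the place on the way, in per cent of the stretch, is a second measure. How high is the climb to it? The calculation gives a 20.6 kcal/mol barrier at B3LYP-D3(BJ)/def2-SVP in the gas phase, in electronic energy, above the complex of the two partners. Beside it stands a 23.0 kcal/mol barrier at ωB97M-V/def2-TZVP//B3LYP-D3(BJ)/def2-SVP in the gas phase, in electronic energy, above the complex of the two partners. The path runs in one stage.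

What do C1-C2 and O8-C7 look like beyond the transition state? The point at 73% of the stretch of the path in which the bonds change has an electronic energy at B3LYP-D3(BJ)/def2-SVP in the gas phase of 2.1 kcal/mol above the complex of the two partners, with 1.95 Å for C1-C2 (bond order 0.68), 1.58 Å for O8-C7 (0.86). The path goes on beyond the point at 73% of that stretch: the energy there is still 36.2 kcal/mol above the minimum at the product end of the path. The whole step comes to a reaction energy of -34.1 kcal/mol at B3LYP-D3(BJ)/def2-SVP in the gas phase, in electronic energy, between the minima at the two ends of the path.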